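`CC(=O)[C:4]([CH:1]=[CH2:6])=[CH2:3].N#Cc1cccc([CH:5]=[O:8])c1`

Start with what is drawn. The acetyl group sits on C4, which is bonded to both C3 and C1, and C1 carries the methylene end C6. C3 is the other methylene end. On the second molecule, the aldehyde carbon C5 bears an aryl ring with a cyano group on it, and O8 is the carbonyl oxygen on C5. The reaction as drawn: `CC(=O)[C:4]([CH:1]=[CH2:6])=[CH2:3].N#Cc1cccc([CH:5]=[O:8])c1>>CC(=O)[C:4]1=[CH:1][CH2:6][O:8][C@H:5](c2cccc(C#N)c2)[CH2:3]1`.

The step drawn here, read from left to right, is a hetero-Diels-Alder reaction of a diene with a heterodienophile.

Reading the two sides: C3-C5 forms and C6-O8 forms, which closes a six-membered ring. C4-C1 rises to a double bond. C3-C4 drops to a single bond, C1-C6 drops to a single bond and C5-O8 drops to a single bond. The saddle point is endo, and its reacting atoms form a ring of six.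

How hard should this be from the structures alone? The forecaster reasoned that the acetyl group would draw density out of the diene. It reasoned that the cyano group would pull density from the aldehyde as well. The forecaster judged this pairing of two electron-poor partners to be mismatched. It expected the acetyl group to push the barrier above what a plain diene would show. For the energy of the whole step, the forecaster reasoned that two pi bonds would become two sigma bonds. It thought the acetyl group would stay conjugated with the remaining alkene. A carbonyl cycloaddition should still release less energy than an all-carbon one, the forecaster concluded.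

Now the energies. One convention for these notes: unless something else is named, an energy here is an electronic energy at ωB97M-V/def2-TZVP on geometries from B3LYP-D3(BJ)/def2-SVP in the gas phase and a barrier is counted from the separated molecules. The calculation gives a 19.0 kcal/mol barrier at ωB97M-V/def2-TZVP//B3LYP-D3(BJ)/def2-SVP in the gas phase, in electronic energy, above the separated molecules. The blind forecast of 29.0 kcal/mol for the barrier in electronic energy above the separated molecules at ωB97M-V/def2-TZVP//B3LYP-D3(BJ)/def2-SVP in the gas phase was 10.0 kcal/mol too high.

How much does that number hang on the level? Level after level on the same structures (the saddle point and the minima on both sides, from B3LYP-D3(BJ)/def2-SVP), the barrier in electronic energy above the separated molecules in the gas phase reads 13.5 kcal/mol at B3LYP-D3(BJ)/def2-SVP, 13.0 kcal/mol at B3LYP-D3(BJ)/6-31G(d), 16.0 kcal/mol at M06-2X/6-31G(d), 17.1 kcal/mol at ωB97X-D/def2-SVP and 19.0 kcal/mol at ωB97M-V/def2-TZVP. Taking each against the geometry's own level, from B3LYP-D3(BJ)/def2-SVP to B3LYP-D3(BJ)/6-31G(d)//B3LYP-D3(BJ)/def2-SVP the barrier, counted from the separated molecules, moves by 0.5 kcal/mol: the two values count as about the same; both barriers are in electronic energy in the gas phase. Next, from B3LYP-D3(BJ)/def2-SVP to M06-2X/6-31G(d)//B3LYP-D3(BJ)/def2-SVP the barrier, counted from the separated molecules, rises by 2.5 kcal/mol; both barriers are in electronic energy in the gas phase. Third, from B3LYP-D3(BJ)/def2-SVP to ωB97X-D/def2-SVP//B3LYP-D3(BJ)/def2-SVP the barrier, counted from the separated molecules, rises by 3.6 kcal/mol; both barriers are in electronic energy in the gas phase.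

Swapping the medium comes last. First, at B3LYP-D3(BJ)/def2-SVP, in electronic energy, a conductor-like polarizable continuum model of acetonitrile in place of the gas phase raises the barrier, counted from the separated molecules, by 1.5 kcal/mol. Second, at B3LYP-D3(BJ)/def2-SVP, in electronic energy, the SMD (solvation model based on density) continuum model of acetonitrile in place of the gas phase raises the barrier, counted from the separated molecules, by 1.5 kcal/mol. Third, at B3LYP-D3(BJ)/def2-SVP, in electronic energy, a conductor-like polarizable continuum model of toluene in place of the gas phase moves the barrier, counted from the separated molecules, by 0.7 kcal/mol: the two values count as about the same. Fourth, at B3LYP-D3(BJ)/def2-SVP, in electronic energy, the SMD (solvation model based on density) continuum model of toluene in place of the gas phase raises the barrier, counted from the separated molecules, by 1.4 kcal/mol.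

Now where the step leads. The path shows a reaction energy of -22.4 kcal/mol at ωB97M-V/def2-TZVP//B3LYP-D3(BJ)/def2-SVP in the gas phase, in electronic energy, between the minima at the two ends of the path. The path also gives a reaction energy of -19.6 kcal/mol at B3LYP-D3(BJ)/def2-SVP in the gas phase, in electronic energy, between the minima at the two ends of the path. The calculation finds a reaction energy of -30.8 kcal/mol at ωB97M-V/def2-TZVP//B3LYP-D3(BJ)/def2-SVP in the gas phase, in electronic energy, between the separate, relaxed molecules of the two sides. The blind forecast of -16.0 kcal/mol for the reaction energy in electronic energy between the separate, relaxed molecules of the two sides at ωB97M-V/def2-TZVP//B3LYP-D3(BJ)/def2-SVP in the gas phase was 14.8 kcal/mol too high.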